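On both sides of the step the ligand on copper stays in place, the sulfide link stays in place, and the nitrogen ring beyond the sulfur keeps its methyl group, its ethyl ester and its nitrophenyl group. The ring carbon bonded to sulfur also keeps its double bond to nitrogen. An answer can set all of this aside and turn to the named atoms, where the change happens.

The step is drawn here: `[CuH:3]<-1(<-[CH:1](=[CH2:4]1)CSC1=N[C@@H](C(C(=O)OCC)=C(N1)C)c1cccc(c1)[N+]([O-])=O)<-[C]1N(C=CN1c1c(cc(C)cc1C)C)c1c(C)cc(cc1C)C>>[Cu:3](<-[C]1N(c2c(cc(C)cc2C)C)C=CN1c1c(C)cc(cc1C)C)[CH2:4][CH2:1]CSC1NC(C)=C(C(OCC)=O)[C@H](N=1)c1cc(ccc1)[N+]([O-])=O`

As drawn, the step is an insertion of an alkene into a copper-hydrogen bond that leaves copper on the end carbon. Arrows mark ligand atoms that lend electrons to the metal, and arrows from neighbouring carbons stand for one side-on hold. In the starting complex Cu3 holds a dimesityl imidazolylidene carbene. Cu3 also carries H3 directly and holds the alkene C1-C4 side-on. This alkene is the end of an allyl sulfide: C4 is the unsubstituted methylene end, and C1 bears the methylene group leading to sulfur. On the right side of the drawing, Cu3 is bonded to the carbene and to C4, C1-C4 is a single bond, and the group on copper is a straight chain of methylene groups ending at sulfur. By the drawing, C1-H3 forms, and Cu3-H3 and Cu3-C1 break.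

OrbMol v2 (a neural network potential) gave both energies and geometries; the potential was trained to reproduce ωB97M-V/def2-TZVPD, and a small network, taught at that level on copper hydride insertions that leave copper on the inner carbon and on like steps at other metals, but on none that leave copper on the end carbon, corrected both geometries and energies.

The drawing leaves some questions open. Which end of the alkene receives H3, and which receives copper? The drawing fixed the direction of addition, the calculation did not choose it, and the direction that puts Cu3 on C1 is not covered here. Does the hydride attack this alkene ahead of every other group in the molecule, such as the ester or the ring carbon-nitrogen double bond? Whether the hydride would take another group of the molecule first was not examined. Which spin state do the points carry? The complex was treated as a singlet at all three points. Where does the answer start within the wider cycle? This is one step of the cycle, from a complex taken as already formed.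

The shape comes next, read at the named atoms. Before the step Cu3-H3 is 1.57 Å, at the transition state 1.61 Å, and Cu3-C1 passes from 2.05 Å before the step to 2.03 Å at the saddle point. At the saddle point C1-H3 comes to 1.58 Å. Before the step C1-C4 is 1.38 Å, at the transition state 1.45 Å. Bond lengths at the end are left out, as too few were checked.

The energies complete the answer. Barriers count from the starting form, in gas-phase electronic energy. The step takes a climb of 14.4 kcal/mol to the saddle point. A single initial conformer lies behind the barrier. The end lies 19.2 kcal/mol below the start, which leaves a barrier of 33.6 kcal/mol for the way back. Electronic energies contain no zero-point energy, and a hydrogen moves in this step.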